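In `N1(c2c(cccc2)N(CC1)C)C(C1(C(=O)N(C[CH:8]=[CH2:7])c2[c:6]c(c(cc2F)F)F)CC1)=O>>Fc1cc(F)c(F)[c:6]2[CH2:7][CH:8]CN(c12)C(=O)C1(CC1)C(=O)N1CCN(c2ccccc21)C`, C6 is the radical carbon of a trifluorinated aryl ring. One neighbour of C6 is a ring carbon bearing fluorine, and the other is the ring carbon bonded to the amide nitrogen. That same nitrogen carries the allyl group: a methylene joins it to C8, and C8 is double-bonded to the terminal methylene carbon C7. The nitrogen also carries a carbonyl group attached to a cyclopropane ring, and that ring bears a second amide.

What happens here is an attack of an aryl radical on an allyl group that closes a six-membered ring.

Which bonds have to change? C7-C6 forms. C7-C8 falls to a single bond. No bond is drawn as breaking. In the product, the unpaired electron sits on C8, which keeps its hydrogen and its link to the methylene on nitrogen.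

How long is the alkene bond before any of this? The calculation shows C7-C8 at 1.32 Å in the path's first minimum.

How close do C6 and C7 come at the transition state, and how much has the alkene bond stretched there? The optimised structure shows C7-C6 of length 2.42 Å at the saddle, alongside C7-C8 at 1.34 Å at the saddle.

What do the same two bonds look like once the new ring is closed? The product structure has C7-C6 measuring 1.51 Å at the path's product end, alongside C7-C8 at 1.49 Å at the product end of the path.

How high is the climb to the saddle point, and where does the step finish in energy? For the energies, the measure is gas-phase electronic energy, from the reactant-side minimum. The source of both energies and geometries is OrbMol v2, which is a neural network potential.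

The ring closure has a barrier that comes to 3.3 kcal/mol. The step finishes with a -40.4 kcal/mol reaction energy from the first minimum to the last. The path was followed from a single initial conformer. The potential was built to copy ωB97M-V/def2-TZVPD.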